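How high is the barrier of this step? Here it is: `[CH2:4]=[CH:6]COc1c(CC[C@H]2C(C)(C)CCCC2=O)cc(C(C)C)c(O)[c:2]1>>c1c(c2OC[CH:6][CH2:4][c:2]2c(c1C(C)C)O)CC[C@H]1C(C)(C)CCCC1=O`. As drawn, the step is a closure of a six-membered ring by an aryl radical at an allyl group. I read the atoms now. C2 is the ring carbon with the open valence and no hydrogen. One neighbour of C2 carries the hydroxyl group. The other neighbour carries the oxygen of the allyl group. C4 is the methylene end of that allyl group, and C6 is its inner carbon. The isopropyl group and the side chain with the ketone stand on other ring carbons. Now the bonds. C4-C2 forms. C4-C6 becomes a single bond. As drawn, nothing breaks. In the product, the open valence is on C6. That leaves me two questions. How far apart are C4 and C2 in the transition state? How long is C4-C6 there? I take the reactant as my reference: it has C4-C6 at 1.32 Å at the path's start. The transition state has C4-C2 of length 2.31 Å at the saddle, alongside C4-C6 measuring 1.35 Å in the transition state. In the product I find a C4-C2 separation of 1.51 Å in the path's last minimum, with a C4-C6 separation of 1.48 Å at the product end of the path. The geometry is settled, so I turn to the energy. For the energies, barriers start from the minimum on the reactant side, as gas-phase free energy (low modes treated after Grimme, 298 K, 1 atm). Both geometries and energies were taken from OrbMol v2 (a neural network potential). My opening question now has its answer: the computation returns an 8.6 kcal/mol barrier. Where does the step land? For the whole step I write down a reaction energy of -36.1 kcal/mol, from the first minimum to the last. The barrier comes from one starting conformer. The potential was built to copy ωB97M-V/def2-TZVPD.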